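The bonds that have to change come straight off the drawing, so I write it down: `COC(=O)c1ccc([C:6]2=[CH:8][C:9](=O)[C@H:2]2OC)cc1>>COC(=O)c1ccc(/[C:6]([CH:8]=[C:9]=O)=[CH:2]\OC)cc1`. I commit to the list now. C9-C2 breaks. Nothing else breaks, and no pair of separate atoms gets a new link. C6-C2 rises to a double bond. C8-C6 drops to a single bond. C9-C8 rises to a double bond. I check the left structure. Its ring has four atoms: one carries the ketone oxygen, one the methoxy group, one the aryl ring with its ester group, and one just a hydrogen. On the right that ring is gone. C2 keeps its methoxy group. C6 keeps its aryl ring. C9 ends with double bonds to C8 and to its oxygen. The step drawn here, read from left to right, is an electrocyclic ring opening of a cyclobutenone to a vinylketene.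

Now my questions. How high is the saddle point of this opening? Does that number shift when the method changes on the same structures? Where does the product lie against the reactant? One saddle point can be quoted as several numbers, all correct. I pin down the convention. Unless something else is named, an energy here is an electronic energy at ωB97M-V/def2-TZVP on geometries from B3LYP-D3(BJ)/def2-SVP in the gas phase, and a barrier is counted from the reactant at its lowest located minimum. For this opening, the calculation gives a 25.5 kcal/mol barrier in electronic energy above the reactant at its lowest located minimum at ωB97M-V/def2-TZVP//B3LYP-D3(BJ)/def2-SVP in the gas phase.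

Next I keep the structures and swap the method. Keeping the structures of the saddle point and of the minima on both sides as B3LYP-D3(BJ)/def2-SVP gave them, the barrier in electronic energy above the reactant at its lowest located minimum in the gas phase is 21.8 kcal/mol at B3LYP-D3(BJ)/def2-SVP, 22.5 kcal/mol at B3LYP/6-31G(d), 20.5 kcal/mol at B3LYP-D3(BJ)/def2-TZVP, 26.2 kcal/mol at M06-2X/6-31G(d) and 25.5 kcal/mol at ωB97M-V/def2-TZVP. I take the shifts in turn, each measured from the method that made the geometries. To begin, going from B3LYP-D3(BJ)/def2-SVP to B3LYP/6-31G(d)//B3LYP-D3(BJ)/def2-SVP, in electronic energy in the gas phase, moves the barrier, counted from the reactant at its lowest located minimum, by 0.7 kcal/mol, which counts as about the same. Next, going from B3LYP-D3(BJ)/def2-SVP to B3LYP-D3(BJ)/def2-TZVP//B3LYP-D3(BJ)/def2-SVP, in electronic energy in the gas phase, lowers the barrier, counted from the reactant at its lowest located minimum, by 1.3 kcal/mol. Then, going from B3LYP-D3(BJ)/def2-SVP to M06-2X/6-31G(d)//B3LYP-D3(BJ)/def2-SVP, in electronic energy in the gas phase, raises the barrier, counted from the reactant at its lowest located minimum, by 4.4 kcal/mol.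

Now I go to where the step leads. The step has a reaction energy of -1.3 kcal/mol in electronic energy between the minima at the two ends of the path at B3LYP-D3(BJ)/def2-SVP in the gas phase. It also has a reaction energy of 1.0 kcal/mol in electronic energy between the minima at the two ends of the path at ωB97M-V/def2-TZVP//B3LYP-D3(BJ)/def2-SVP in the gas phase.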